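Two bonds have to be made in `C=C/[CH:2]=[N+:3](/C)[O-:9].CS(=O)(=O)[C:7](C)=[CH2:1]>>C=C[C@H:2]1[N:3](C)[O:9][C@:7](C)(S(C)(=O)=O)[CH2:1]1`: C2-C1 and O9-C7. None is drawn as breaking outright: C2-N3 drops to a single bond, and C1-C7 drops to a single bond. The step drawn here, read from left to right, is a 1,3-dipolar cycloaddition of a nitrone to an alkene.

Take nothing on trust and read the atoms one by one. C2 carries a hydrogen and a vinyl group, and it is double-bonded to N3. N3 carries a methyl group and the formal positive charge. O9, bonded to N3, carries the formal negative charge. On the other partner, C1 is a methylene end, double-bonded to C7, and C7 holds a methyl group and the methylsulfonyl group. The vinyl group on C2 is drawn alike on both sides. Join C2 to C1 and O9 to C7, and the atoms C2, N3, O9, C7 and C1 make a ring of five atoms as drawn. In the calculation the transition state has the endo shape, with the methylsulfonyl group as the reference group.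

Some matters stay open: where the transition state lies, how high it stands, and what the atoms show on either side of it. A sceptic asks for the terms of any number. The setting, unless another is named: electronic energy, B3LYP-D3(BJ)/def2-SVP, the gas phase, with a barrier measured from the complex of the two partners. Bond orders are Wiberg bond orders in the IAO basis.

C2 and C1 are one pair to watch, O9 and C7 the other. How far apart do they stand on the climb, and at what energy? The point at 23% of the stretch of the path in which the bonds change has an electronic energy at B3LYP-D3(BJ)/def2-SVP in the gas phase of 11.0 kcal/mol above the complex of the two partners, with 2.44 Å for C2-C1 (bond order 0.14), 2.32 Å for O9-C7 (0.13).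

The saddle point is the next thing to pin down. Where does the transition state lie on that stretch? The transition state comes at 50% of the stretch of the path in which the bonds change. How high is it? The calculation has a 17.2 kcal/mol barrier above the complex of the two partners, in electronic energy at B3LYP-D3(BJ)/def2-SVP in the gas phase, and beside it stands a 19.3 kcal/mol barrier above the complex of the two partners, in electronic energy at ωB97M-V/def2-TZVP//B3LYP-D3(BJ)/def2-SVP in the gas phase. What do C2-C1 and O9-C7 measure at this saddle point? The point at 50% of the stretch of the path in which the bonds change has an electronic energy at B3LYP-D3(BJ)/def2-SVP in the gas phase of 17.2 kcal/mol above the complex of the two partners, with 2.08 Å for C2-C1 (bond order 0.46), 2.07 Å for O9-C7 (0.36). Is this transition state early, late or central? Early or late is judged here by the bond orders: on average the two forming bonds have come 42% of their way at the transition state (early under 40%, late over 60%), which makes it central; the place on the way, in per cent of the stretch, is a second measure. The path has a single stage.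

One check remains on the far side of the saddle point. What do C2 and C1 show there, and O9 and C7? The point at 96% of the stretch of the path in which the bonds change has an electronic energy at B3LYP-D3(BJ)/def2-SVP in the gas phase of 6.4 kcal/mol below the complex of the two partners, with 1.59 Å for C2-C1 (bond order 0.93), 1.59 Å for O9-C7 (0.84). From the point at 96% of that stretch the energy has 8.0 kcal/mol yet to fall to the minimum at the product end of the path. The step carries a -14.4 kcal/mol reaction energy between the minima at the two ends of the path, in electronic energy at B3LYP-D3(BJ)/def2-SVP in the gas phase.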